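`CO[C:4]1=[C:8](C)[C@H:2]2[CH:10]=[C:9](C(F)(F)F)[C@@H:6]1[C:3](=O)[O:11]2`

On the drawn adduct, C2 carries a hydrogen and the ring oxygen O11, and it stands next to C8, which bears the methyl group. C6 stands next to C4, which bears the methoxy group, and next to C9, which bears the trifluoromethyl group. The third neighbour of C6 is the carbonyl carbon C3. Six carbons, C2, C10, C9, C6, C4 and C8, form a ring, and the two-atom bridge of C3 and O11 spans C2 and C6. Inside the ring, C4-C8 and C9-C10 are drawn as double bonds.

The step as drawn is `CO[C:4]1=[C:8](C)[C@H:2]2[CH:10]=[C:9](C(F)(F)F)[C@@H:6]1[C:3](=O)[O:11]2>>O=[C:3]=[O:11].CO[c:4]1[cH:6][c:9](C(F)(F)F)[cH:10][cH:2][c:8]1C`. The step drawn here, read from left to right, is a retro-Diels-Alder loss of carbon dioxide from the bicyclic adduct of a 2-pyrone and an alkyne. Two bonds break, C6-C3 and C2-O11. The bridge leaves as carbon dioxide, where O11-C3 rises to a double bond, and the six ring carbons remain as a benzene ring.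

The forecaster reasoned that forming carbon dioxide and a substituted benzene would release far more energy than the bond breaking cost. It thought that C2-O11 and C6-C3 would be weak bonds and would be stabilized as they lengthened. The forecaster expected the methoxy group on C4 and the trifluoromethyl group on C9 to act as a push-pull pair that should ease the barrier. The methyl group on C8 was thought to add mild donation.

How high does the saddle point stand? Energies are given in electronic energy at ωB97M-V/def2-TZVP//B3LYP-D3(BJ)/def2-SVP in the gas phase, unless something else is named, and a barrier is counted from the reactant at its lowest located minimum. The calculation gives the step a barrier of 16.4 kcal/mol in electronic energy above the reactant at its lowest located minimum at ωB97M-V/def2-TZVP//B3LYP-D3(BJ)/def2-SVP in the gas phase. For the barrier, the blind forecast of 25.0 kcal/mol for the barrier in electronic energy above the reactant at its lowest located minimum at ωB97M-V/def2-TZVP//B3LYP-D3(BJ)/def2-SVP in the gas phase lies 8.6 kcal/mol over the calculated value.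

From where can that height be counted? A second starting point yields a barrier of 16.4 kcal/mol in electronic energy above the minimum at the reactant end of the path at ωB97M-V/def2-TZVP//B3LYP-D3(BJ)/def2-SVP in the gas phase.

What becomes of the height when the same geometries are taken to other levels? The barrier in electronic energy above the reactant at its lowest located minimum in the gas phase, always with the saddle point and the minima on both sides as optimised at B3LYP-D3(BJ)/def2-SVP, comes to 12.2 kcal/mol at B3LYP-D3(BJ)/def2-SVP, 11.9 kcal/mol at B3LYP/6-31G(d), 15.6 kcal/mol at PBE0-D3(BJ)/def2-SVP, 15.4 kcal/mol at ωB97X-D/def2-TZVP and 16.4 kcal/mol at ωB97M-V/def2-TZVP. Each entry can be read against the level of the geometry itself. To begin with, set against B3LYP-D3(BJ)/def2-SVP, B3LYP/6-31G(d)//B3LYP-D3(BJ)/def2-SVP moves the barrier, counted from the reactant at its lowest located minimum, by 0.3 kcal/mol, which counts as about the same, both in electronic energy in the gas phase. Next, set against B3LYP-D3(BJ)/def2-SVP, PBE0-D3(BJ)/def2-SVP//B3LYP-D3(BJ)/def2-SVP raises the barrier, counted from the reactant at its lowest located minimum, by 3.4 kcal/mol, both in electronic energy in the gas phase. Finally, set against B3LYP-D3(BJ)/def2-SVP, ωB97X-D/def2-TZVP//B3LYP-D3(BJ)/def2-SVP raises the barrier, counted from the reactant at its lowest located minimum, by 3.2 kcal/mol, both in electronic energy in the gas phase.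

Where does the step lead? The step has a reaction energy of -50.3 kcal/mol in electronic energy between the minima at the two ends of the path at ωB97M-V/def2-TZVP//B3LYP-D3(BJ)/def2-SVP in the gas phase. It also has a reaction energy of -54.9 kcal/mol in electronic energy between the minima at the two ends of the path at B3LYP-D3(BJ)/def2-SVP in the gas phase. It further has a reaction energy of -46.3 kcal/mol in electronic energy between the separate, relaxed molecules of the two sides at ωB97M-V/def2-TZVP//B3LYP-D3(BJ)/def2-SVP in the gas phase. The blind forecast of -45.0 kcal/mol for the reaction energy in electronic energy between the separate, relaxed molecules of the two sides at ωB97M-V/def2-TZVP//B3LYP-D3(BJ)/def2-SVP in the gas phase lies 1.3 kcal/mol over the calculated value and counts as a hit.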